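In `[N:4](=[CH2:2])[CH:9]=[CH2:8].C[CH3:7]>>C[CH2:7][CH2:2]/[N:4]=[CH:9]\[CH3:8]`, N4 stands between two carbons. On one side is C2, a methylene end joined to N4 by a double bond. On the other side is C9, which carries one hydrogen and is joined to N4 by a single bond and to C8 by a double bond. C8 is the second methylene end of the chain. The partner is ethane: its carbon C7 bears a methyl group and the hydrogen H7. Apart from the other hydrogens on C7, nothing else sits on these atoms.

Which bonds have to change to reach the product `[CH3:8]/[CH:9]=[N:4]\[CH2:2][CH2:7]C`? C2-C7 forms, which joins the ethyl group to the chain. C7-H7 breaks and C8-H7 forms, so H7 passes from one carbon to the other, and C8 ends up as a methyl group. Along the chain, C2-N4 drops to a single bond, C9-N4 rises to a double bond and C8-C9 drops to a single bond. All of this belongs to one step.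

Where do the structures come from? The saddle point and the minima on both sides were optimised at B3LYP-D3(BJ)/def2-SVP in the gas phase. At the saddle point the reacting atoms C2, C7, H7, C8, C9 and N4 form a ring of six atoms. Every other level named below is a single point on those structures.

How high is the barrier, and how far does that number differ from level to level? Before any energy, a word on the convention: energies are given in electronic energy at B3LYP-D3(BJ)/def2-SVP in the gas phase, unless something else is named, and a barrier is counted from the separated molecules. For this saddle point the calculation finds a barrier in electronic energy above the separated molecules at B3LYP-D3(BJ)/def2-SVP in the gas phase that comes to 49.6 kcal/mol.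

What does a level with the same basis set say? A single point at B3LYP/def2-SVP yields a barrier in electronic energy above the separated molecules at B3LYP/def2-SVP//B3LYP-D3(BJ)/def2-SVP in the gas phase that comes to 56.0 kcal/mol. Set against B3LYP-D3(BJ)/def2-SVP, B3LYP/def2-SVP//B3LYP-D3(BJ)/def2-SVP raises the barrier, counted from the separated molecules, by 6.4 kcal/mol, both in electronic energy in the gas phase.

What comes of a change to another functional and another basis set at once? The single point at M06-2X/def2-TZVP yields a barrier in electronic energy above the separated molecules at M06-2X/def2-TZVP//B3LYP-D3(BJ)/def2-SVP in the gas phase that comes to 54.3 kcal/mol. Set against B3LYP-D3(BJ)/def2-SVP, M06-2X/def2-TZVP//B3LYP-D3(BJ)/def2-SVP raises the barrier, counted from the separated molecules, by 4.7 kcal/mol, both in electronic energy in the gas phase.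

One level remains, with the basis set of the last one and a functional of its own. On the same structures, ωB97M-V/def2-TZVP yields a barrier in electronic energy above the separated molecules at ωB97M-V/def2-TZVP//B3LYP-D3(BJ)/def2-SVP in the gas phase that comes to 55.4 kcal/mol. Set against B3LYP-D3(BJ)/def2-SVP, ωB97M-V/def2-TZVP//B3LYP-D3(BJ)/def2-SVP raises the barrier, counted from the separated molecules, by 5.8 kcal/mol, both in electronic energy in the gas phase.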